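Which groups sit on the reacting atoms? The step as drawn is `Br[C:2]([CH:7]=[CH2:5])=[CH2:1].Brc1ccc(C[CH:3]=[O:6])cc1>>Brc1ccc(C[C@H:3]2[CH2:1][C:2](Br)=[CH:7][CH2:5][O:6]2)cc1`. In the diene a bromine sits on C2, next to the methylene end C1, and C7 links C2 to the other methylene end C5. In the aldehyde, C3 is double-bonded to O6 and joined to a methylene group that carries a bromophenyl ring.

Which bonds change? C1-C3 forms and C5-O6 forms, and these two new bonds close a six-membered ring that contains O6. C2-C7 rises to a double bond. C1-C2 and C7-C5 each drop to a single bond, and so does C3-O6. The bromine stays on C2, now inside the ring. The step drawn here, read from left to right, is a hetero-Diels-Alder reaction of a diene with a heterodienophile. The path followed here is the exo one.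

What should the energies look like? The forecaster reasoned that the bromine on C2 would do little to activate the diene. It reasoned that an aldehyde with only an alkyl substituent would make a poor electronic match. The forecaster concluded that this addition would be slow. On the energy released, the forecaster reasoned that trading pi bonds for sigma bonds would be favourable. It expected the loss of a strong carbon-oxygen pi bond to make the release smaller than in an all-carbon cycloaddition.

How high is the barrier? Unless something else is named, barriers are counted from the separated molecules and given in electronic energy, in the gas phase, at ωB97M-V/def2-TZVP//B3LYP-D3(BJ)/def2-SVP. The calculation arrives at a 23.1 kcal/mol barrier above the separated molecules, in electronic energy at ωB97M-V/def2-TZVP//B3LYP-D3(BJ)/def2-SVP in the gas phase. The blind forecast of 31.0 kcal/mol for the barrier in electronic energy above the separated molecules at ωB97M-V/def2-TZVP//B3LYP-D3(BJ)/def2-SVP in the gas phase was 7.9 kcal/mol too high.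

What happens when the bare electronic energy gives way to other kinds? Zero-point energy is the vibrational energy that a molecule keeps even at absolute zero. Adding it brings a 25.3 kcal/mol barrier above the separated molecules, in electronic energy with zero-point energy at ωB97M-V/def2-TZVP//B3LYP-D3(BJ)/def2-SVP in the gas phase. Next comes enthalpy, with a 24.4 kcal/mol barrier above the separated molecules, in enthalpy at ωB97M-V/def2-TZVP//B3LYP-D3(BJ)/def2-SVP in the gas phase. Free energy then gives a 39.0 kcal/mol barrier above the separated molecules, in free energy (harmonic, 1 atm) at ωB97M-V/def2-TZVP//B3LYP-D3(BJ)/def2-SVP in the gas phase. The treatment of the low modes brings a 40.0 kcal/mol barrier above the separated molecules, in free energy (low modes after Grimme, 1 atm) at ωB97M-V/def2-TZVP//B3LYP-D3(BJ)/def2-SVP in the gas phase. The standard state comes next, with a 37.1 kcal/mol barrier above the separated molecules, in free energy (harmonic, 1 M) at ωB97M-V/def2-TZVP//B3LYP-D3(BJ)/def2-SVP in the gas phase, and both changes at once give a 38.1 kcal/mol barrier above the separated molecules, in free energy (low modes after Grimme, 1 M) at ωB97M-V/def2-TZVP//B3LYP-D3(BJ)/def2-SVP in the gas phase. The same comparison can be made at the level of the geometries. At B3LYP-D3(BJ)/def2-SVP in the gas phase, enthalpy in place of electronic energy raises the barrier, counted from the separated molecules, by 1.3 kcal/mol. At B3LYP-D3(BJ)/def2-SVP in the gas phase, free energy (harmonic, 1 atm) in place of electronic energy raises the barrier, counted from the separated molecules, by 15.9 kcal/mol.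

What do other levels make of the same structures? One set of structures, the saddle point and the minima on both sides as optimised at B3LYP-D3(BJ)/def2-SVP, gives a barrier in electronic energy above the separated molecules in the gas phase of 17.1 kcal/mol at B3LYP-D3(BJ)/def2-SVP, 15.7 kcal/mol at B3LYP-D3(BJ)/6-31G(d), 23.4 kcal/mol at M06-2X/def2-TZVP and 23.1 kcal/mol at ωB97M-V/def2-TZVP. Two of these can be set against the level of the geometries. From B3LYP-D3(BJ)/def2-SVP to B3LYP-D3(BJ)/6-31G(d)//B3LYP-D3(BJ)/def2-SVP the barrier, counted from the separated molecules, falls by 1.4 kcal/mol; both barriers are in electronic energy in the gas phase. From B3LYP-D3(BJ)/def2-SVP to M06-2X/def2-TZVP//B3LYP-D3(BJ)/def2-SVP the barrier, counted from the separated molecules, rises by 6.3 kcal/mol; both barriers are in electronic energy in the gas phase.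

What does a surrounding medium do? The barrier, counted from the separated molecules, rises by 1.5 kcal/mol on the way from the gas phase into a conductor-like polarizable continuum model of toluene, at B3LYP-D3(BJ)/def2-SVP, in electronic energy, and the barrier, counted from the separated molecules, rises by 1.2 kcal/mol on the way from the gas phase into the SMD (solvation model based on density) continuum model of toluene, at B3LYP-D3(BJ)/def2-SVP, in electronic energy. A second medium then comes in. The barrier, counted from the separated molecules, rises by 2.8 kcal/mol on the way from the gas phase into a conductor-like polarizable continuum model of acetonitrile, at B3LYP-D3(BJ)/def2-SVP, in electronic energy, and the barrier, counted from the separated molecules, rises by 2.3 kcal/mol on the way from the gas phase into the SMD (solvation model based on density) continuum model of acetonitrile, at B3LYP-D3(BJ)/def2-SVP, in electronic energy.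

Where does the step lead? The path has a reaction energy that comes to -22.8 kcal/mol between the minima at the two ends of the path, in electronic energy at B3LYP-D3(BJ)/def2-SVP in the gas phase. The step also shows a reaction energy that comes to -25.0 kcal/mol between the minima at the two ends of the path, in electronic energy at ωB97M-V/def2-TZVP//B3LYP-D3(BJ)/def2-SVP in the gas phase. The two sides have a reaction energy that comes to -30.3 kcal/mol between the separate, relaxed molecules of the two sides, in electronic energy at ωB97M-V/def2-TZVP//B3LYP-D3(BJ)/def2-SVP in the gas phase. The blind forecast of -21.0 kcal/mol for the reaction energy in electronic energy between the separate, relaxed molecules of the two sides at ωB97M-V/def2-TZVP//B3LYP-D3(BJ)/def2-SVP in the gas phase was 9.3 kcal/mol too high.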